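Take the reaction as drawn, and look at what sits on or next to its reacting atoms: `CCC[C:8]#[N+:3][S-:5].c1cc([CH:7]=[CH2:9])co1>>CCC[C:8]1=[N:3][S:5][C@@H:7](c2ccoc2)[CH2:9]1`. As drawn, from left to right, this step is a 1,3-dipolar cycloaddition of a nitrile sulfide to an alkene.

What do you see on the left-hand molecule? It is a short, linear unit of three reacting atoms, C8, N3 and S5, with a propyl chain on C8. C8 is joined to N3 by a triple bond, and N3 to S5 by a single bond. The formal charges are plus on N3 and minus on S5. S5 is terminal and bears no other group, and N3 bears none beyond its two neighbours.

And the partner? It is an alkene attached to a furan ring. C7 carries one hydrogen and the furan ring, joined through a ring carbon one atom away from the ring oxygen. C9 is a methylene end, with two hydrogens and nothing else.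

Which bonds change? Two bonds form: C8-C9 joins the propyl-bearing carbon to the methylene end, and S5-C7 joins the sulfur to the furan-bearing carbon. In the same step, C9-C7 drops to a single bond and C8-N3 drops to a double bond. No bond of the furan ring or the propyl chain changes.

What is new in the product? You now have a five-membered ring of C8, N3, S5, C7 and C9, with the formal charges gone. C8 bears the propyl chain and a double bond to N3 within the ring. C7 is a stereocentre as drawn, bearing sulfur, the furan ring, C9 and one hydrogen.

In this class two molecules meet at the saddle point; level, geometries and harmonic frequencies: B3LYP-D3(BJ)/def2-SVP; ideal gases, 298.15 K, 1 atm each; barriers count from the separated molecules. From electronic to Gibbs free energy a barrier adds three changes: zero-point energy, thermal enthalpy, and entropy times minus the temperature. The barrier goes from 3.7 kcal/mol in electronic energy to 16.4 kcal/mol in free energy: by +12.7 kcal/mol. The entropy term alone comes to +12.3 kcal/mol: at the saddle point two molecules move as one unit, and free motion has turned into vibration. In the 491 reactions counted for this class the median correction is +13.3 kcal/mol, four in five from +12.2 kcal/mol to +14.8 kcal/mol; here it lies inside that range. Adding 13.3 kcal/mol to the electronic barrier of each of these reactions gave the one in free energy to within 1.5 kcal/mol in at least four cases in five: the margin to keep. This reaction's own sum, 17.0 kcal/mol, misses the computed 16.4 kcal/mol by 0.6 kcal/mol: inside the margin.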